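Which groups sit on or next to the reacting atoms of `O=c1o[cH:4][c:7](C(F)(F)F)[cH:6][cH:2]1.CC(=O)[C:9]#[CH:3]>>CC(=O)[C:9]1=[CH:3][C@H:2]2C(=O)O[C@@H:4]1[C:7](C(F)(F)F)=[CH:6]2`? The ring partner is `O=c1[cH:2][cH:6][c:7](C(F)(F)F)[cH:4]o1`, a six-membered ring that holds one oxygen atom and a carbonyl group. Its carbon C7 bears the trifluoromethyl group, and C2, C6 and C4 each bear one hydrogen. C2 stands next to the carbonyl carbon, C4 stands next to the ring oxygen, and C7 lies between C4 and C6. The other partner is `[CH:3]#[C:9]C(C)=O`: C3 is the terminal alkyne carbon with its hydrogen, and C9 bears the acetyl group.

The step drawn here, read from left to right, is a Diels-Alder reaction of a 2-pyrone with an alkyne.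

Which atoms become joined? C2 of the ring meets C3 of the alkyne, and C4 of the ring meets C9. The hydrogen-bearing end of the alkyne thus goes to the ring carbon beside the carbonyl group, and the end with the acetyl group goes to the ring carbon beside the ring oxygen.

Which bonds change? Two bonds form: C2-C3 and C4-C9 are the new bonds. No bond breaks. C3-C9 drops from a triple to a double bond. In the ring, C6-C7 rises to a double bond, and C2-C6 and C7-C4 each drop to a single bond.

What stands at the end of the step? The product is `CC(=O)[C:9]1=[CH:3][C@@H:2]2[CH:6]=[C:7](C(F)(F)F)[C@H:4]1OC2=O`. C2 and C4 are now bridgeheads, each with one hydrogen, joined by three bridges of two atoms each. One bridge is C3 and C9, double-bonded, with the acetyl group on C9. Another is C6 and C7, double-bonded, with the trifluoromethyl group on C7. The third is the carbonyl carbon and the ring oxygen, with the carbonyl carbon on C2 and the oxygen on C4. C7 and C9 are both bonded to C4, so the two groups stand on neighbours of the same bridgehead.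

What is left to settle? How far the two forming bonds have come at the saddle point, and where this step stands among its like.

Energies are electronic, at B3LYP-D3(BJ)/def2-SVP in the gas phase, counted from the complex of the two partners; how far a bond has come means the share made of its change in Wiberg bond order between the path's two ends. 24.3 kcal/mol up to the saddle point, -35.2 kcal/mol from end to end of the path. The saddle point has C2-C3 at 2.15 Å (bond order 0.37) and C4-C9 at 2.25 Å (bond order 0.30). 34%: so far, on the mean, the two forming bonds have come at the saddle point; over 157 steps of the class, computed alike, the median is 33%, and the middle eight tenths run from 31% to 35%: this step lies at the upper edge of that span, within a point of its end. Cut in two at their median reaction energy, -31.9 kcal/mol, these steps part so: the more downhill half has its saddle points at a median of 32%, the other half at 34%: in this class the bonds have come less far at the saddle points of the more downhill steps; this step is of the more downhill half. Three classes computed alike, in the order of their median reaction energies, each with that median and with the median of how far the bonds have come at its saddle points: 382 steps of the kind a 1,3-dipolar cycloaddition of a nitrile sulfide to an alkyne: -75.1 kcal/mol, 18%; this step's own class, 157 steps: -31.9 kcal/mol, 33%; 60 steps of the kind a four-centre elimination of a hydrogen halide: +14.1 kcal/mol, 50%. Eight of ten or more of the steps of this step's class keep within 2 points of its median; allow for as much on a next step of the class; less far the more downhill that next step is.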